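A forecaster had the drawn reaction `[BH3-:3][NH3+:9].Fc1c(F)c(F)c([C:8](C2CC2)=[O:5])c(F)c1F>>[BH2:3][NH2:9].Fc1c(F)c(F)c([C@H:8](C2CC2)[OH:5])c(F)c1F` in front of it, along with the bonds that change, the level and the medium. It had no number of the calculation: no energy, no length, no charge. As drawn, from left to right, this step is a transfer of two hydrogens from an amine borane to a carbonyl group. Partner A is `[BH3-:3][NH3+:9]`, which bears H9, B3, H3 and N9, and partner B is `[O:5]=[C:8](c1c(F)c(F)c(F)c(F)c1F)C1CC1`, which bears O5 and C8.

In partner A, B3 and N9 are bonded to each other, and each carries three hydrogens; H3 is one of those on boron and H9 one of those on nitrogen. As drawn, boron bears the formal negative charge and nitrogen the formal positive one. In partner B, C8 is the carbonyl carbon: it is double-bonded to O5 and carries a pentafluorophenyl ring and a cyclopropyl ring. Reading the two sides of the arrow, H3 moves from B3 to C8 and H9 moves from N9 to O5. Two bonds form, H3-C8 and H9-O5, and two break, B3-H3 and H9-N9. C8-O5 drops to a single bond in the alcohol `O[C@H](c1c(F)c(F)c(F)c(F)c1F)C1CC1`, and `BN` is the other product.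

From these structures the forecaster reasoned that the hydrogen on boron would act as a hydride and the carbonyl carbon as its electrophile. The forecaster expected the hydride transfer to carry the reaction coordinate. It reasoned that the pentafluorophenyl ring would withdraw electrons inductively and make C8 a better hydride acceptor. That ring should also lower the barrier relative to a simple dialkyl ketone. The forecaster reasoned that the ortho fluorines would twist the ring somewhat out of conjugation with the carbonyl. The cyclopropyl group was thought to donate electron density into the carbonyl and to stabilise the ketone slightly. The forecaster judged that these effects would partly cancel. It concluded that the barrier would lie somewhat below that of an ordinary dialkyl ketone reduced by this reagent. For the saddle point the forecaster pictured a stretched B3-H3 and a forming H3-C8 that would be well under way. It expected a central transition state, roughly midway along the path.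

The path runs in one stage. What stands at the saddle point? The bond to boron is the place to begin. The path opens with B3-H3 measuring 1.23 Å at the reactant end of the path, and the saddle point has B3-H3 measuring 1.36 Å at the transition state. The forecast of 1.40 Å for B3-H3 was 0.04 Å too long, which counts as a hit. On the carbon side, the product has H3-C8 measuring 1.11 Å at the product end of the path, against H3-C8 measuring 1.40 Å at the transition state. The forecast of 1.45 Å for H3-C8 was 0.05 Å too long, which counts as a hit. For the other hydrogen, H9, the saddle point has H9-N9 measuring 1.15 Å and H9-O5 measuring 1.36 Å. The two ends of the path have H9-N9 measuring 1.03 Å at the reactant end of the path and H9-O5 measuring 0.97 Å at the product end of the path.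

Where does the charge go? Here, by bond order is meant the Wiberg bond order in the IAO basis, by charge the IAO charge, at B3LYP-D3(BJ)/def2-SVP. Between the partners, partner A has given up 0.28 e of charge at the transition state, and partner B has taken up 0.28 e of charge at the transition state. Atom by atom, O5 carries a charge of -0.43 e on O5 at the reactant end of the path and then a charge of -0.54 e on O5 at the transition state. B3 carries a charge of -0.35 e on B3 at the reactant end of the path and then a charge of -0.16 e on B3 at the transition state. What do the frontier orbitals of the separate partners look like? The gap from the HOMO of partner A to the LUMO of partner B at B3LYP-D3(BJ)/def2-SVP, 5.3 eV, is smaller than the gap from the HOMO of partner B to the LUMO of partner A at B3LYP-D3(BJ)/def2-SVP, 7.5 eV.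

How high is the saddle point? One convention covers the energies: energies are given in electronic energy at B3LYP-D3(BJ)/def2-TZVP//B3LYP-D3(BJ)/def2-SVP in the gas phase, unless something else is named, and a barrier is counted from the complex of the two partners. The calculation gives a 17.4 kcal/mol barrier in electronic energy above the complex of the two partners at B3LYP-D3(BJ)/def2-TZVP//B3LYP-D3(BJ)/def2-SVP in the gas phase. The blind forecast of 24.0 kcal/mol for the barrier in electronic energy above the complex of the two partners at B3LYP-D3(BJ)/def2-TZVP//B3LYP-D3(BJ)/def2-SVP in the gas phase was 6.6 kcal/mol too high. What does the distortion of each partner cost on the way there? The electronic distortion energy of partner A at B3LYP-D3(BJ)/def2-SVP in the gas phase, 20.1 kcal/mol, is larger than that of partner B, 15.1 kcal/mol. Against this stands an electronic interaction energy of -34.2 kcal/mol between the two distorted partners at the transition state at B3LYP-D3(BJ)/def2-SVP in the gas phase. For the step as a whole, the computed value is a -10.7 kcal/mol reaction energy in electronic energy between the minima at the two ends of the path at B3LYP-D3(BJ)/def2-TZVP//B3LYP-D3(BJ)/def2-SVP in the gas phase.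

How far have the bonds come at the saddle point? The bond order of H3-C8 at the transition state, 0.41, is larger than that of H9-O5, 0.29, and the bond order of B3-H3 at the transition state, 0.52, is smaller than that of H9-N9, 0.60. The two remaining bonds appear as C8-O5 with a bond order of 1.35 at the transition state and B3-N9 with a bond order of 0.91. H3-C8 has made 44% of its change in bond order, and B3-H3 has made 47% of its change in bond order. H9-O5 has made 30% of its change in bond order, and H9-N9 has made 29% of its change in bond order. B3-H3 is further along than H9-O5 at the transition state. The four forming and breaking bonds have made 38% of their change in bond order on average at the transition state. The path has a synchronicity of 0.85 at the transition state. The blind forecast that the transition state would be central does not hold: the saddle point is early.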